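"When `CC(=[N+]=[N-])c1ccccc1` meets `C#Cc1ncco1`, which end of the alkyne bonds to which end of the diazo group, and how high is the barrier each way?"

Let us begin with what the drawings show. In `C[C:4](c1ccccc1)=[N+:3]=[N-:8]` the carbon C4 carries a methyl group and a phenyl ring, and it is bonded to N3, which in turn is bonded to the terminal nitrogen N8. In `c1coc([C:1]#[CH:2])n1` the triple bond joins C1 and C2. C1 carries the oxazolyl ring, and C2 carries a hydrogen.

Each partner has two reacting ends, and they can meet in two ways. Each way forms two bonds and closes a ring of five atoms, and each path takes its name from what the substituted alkyne carbon C1 bonds to. On the path called substituted carbon at carbon, drawn as `C[C:4](c1ccccc1)=[N+:3]=[N-:8].c1coc([C:1]#[CH:2])n1>>C[C@:4]1(c2ccccc2)[N:3]=[N:8][CH:2]=[C:1]1c1ncco1`, C4-C1 and N8-C2 form, giving `C[C@]1(c2ccccc2)N=NC=C1c1ncco1`. On the path called substituted carbon at nitrogen, drawn as `C[C:4](c1ccccc1)=[N+:3]=[N-:8].c1coc([C:1]#[CH:2])n1>>C[C@@:4]1(c2ccccc2)[N:3]=[N:8][C:1](c2ncco2)=[CH:2]1`, C4-C2 and N8-C1 form, giving `C[C@:4]1(c2ccccc2)[CH:2]=[C:1](c2ncco2)[N:8]=[N:3]1`. C4-N3 drops to a single bond and C1-C2 drops from a triple to a double bond on both paths. The oxazolyl ring ends up on the ring carbon next to C4 on one path and on the ring carbon next to N8 on the other.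

What might one make of this from the structures alone? The forecaster reasoned that C4 would be the electron-rich end of the diazo group. It thought that the oxazolyl ring on C1 would leave C2 as the more electrophilic alkyne carbon. The forecaster reasoned that the best orbital match would join C4 to C2 and N8 to C1. It also argued that C4 with its two substituents would bond to C2 with less trouble than to C1 and its oxazolyl ring. The forecaster expected that the substituted carbon at nitrogen path would have the lower barrier. Both arguments should push the same way, and the forecaster thought that a figure could be put on the gap.

Unless the sentence names something else, read every energy as electronic energy at ωB97M-V/def2-TZVP on geometries from B3LYP-D3(BJ)/def2-SVP in the gas phase and every barrier as measured from the separated molecules. Turning to the two barriers, the blind forecast that the substituted carbon at nitrogen path would have the lower barrier does not hold: the barrier in electronic energy above the separated molecules at ωB97M-V/def2-TZVP//B3LYP-D3(BJ)/def2-SVP in the gas phase on the substituted carbon at carbon path, 10.1 kcal/mol, is lower than that on the substituted carbon at nitrogen path, 12.2 kcal/mol. The blind forecast of 4.0 kcal/mol for the gap by which the substituted carbon at nitrogen path would lie below the other, both barriers taken in electronic energy above the separated molecules at ωB97M-V/def2-TZVP//B3LYP-D3(BJ)/def2-SVP in the gas phase, came out 6.1 kcal/mol too large.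

So much for the heights; now for the structures at the tops. One saddle point has lengths of 2.34 Å for C4-C1 and 2.20 Å for N8-C2 at the transition state of the substituted carbon at carbon path, and the other has lengths of 2.16 Å for C4-C2 and 2.40 Å for N8-C1 at the transition state of the substituted carbon at nitrogen path.

Setting the two paths against each other, the barrier in electronic energy above the separated molecules at ωB97M-V/def2-TZVP//B3LYP-D3(BJ)/def2-SVP in the gas phase of the substituted carbon at nitrogen path lies 2.1 kcal/mol above that of the substituted carbon at carbon path. The substituted carbon at carbon path is favoured over the substituted carbon at nitrogen path, of the paths computed.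

What sets the two saddle points apart? A good place to start is how far the new bonds have come on each path. The bond orders are of Wiberg's kind, in the IAO basis, at B3LYP-D3(BJ)/def2-SVP. The mean share of their change in bond order that the two forming bonds have made at the transition state of the substituted carbon at carbon path, 25%, and that at the transition state of the substituted carbon at nitrogen path, 26%, are about the same. The transition state is early in both paths.

The next question concerns the two forming bonds as a pair, and here the synchronicity at the transition state of the substituted carbon at carbon path, 0.98, is larger than that at the transition state of the substituted carbon at nitrogen path, 0.75. Looking inside one of the two pairs, at the transition state of the substituted carbon at carbon path, N8-C2 and C4-C1 are about equally far along.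

Now go to the far end of each path, where the two products stand: the reaction energy in electronic energy between the separate, relaxed molecules of the two sides at ωB97M-V/def2-TZVP//B3LYP-D3(BJ)/def2-SVP in the gas phase on the substituted carbon at carbon path, -58.3 kcal/mol, is lower than that on the substituted carbon at nitrogen path, -56.0 kcal/mol.

For a second look at the two barriers, the barrier in electronic energy above the separated molecules at B3LYP-D3(BJ)/def2-SVP in the gas phase on the substituted carbon at carbon path, 6.3 kcal/mol, is lower than that on the substituted carbon at nitrogen path, 9.6 kcal/mol.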